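I read a result like this the way I read a scheme, structures first. Start at the reactant end of the path, with every bond still as drawn in the two partners. One partner is `CC/[CH:1]=[N+:4](\C)[CH2-:8]`, the other is `C/[CH:2]=[CH:3]\CO`. Along C1, N4 and C8, C1 carries an ethyl group and is double-bonded to N4, N4 carries a methyl group and a formal plus charge, and C8 is a methylene end, bonded to N4, with a formal minus charge. In the other partner, C2 carries a methyl group, C3 carries a hydroxymethyl group, and a double bond joins the two.

The whole step as drawn is `CC/[CH:1]=[N+:4](\C)[CH2-:8].C/[CH:2]=[CH:3]\CO>>CC[C@H:1]1[N:4](C)[CH2:8][C@H:3](CO)[C@@H:2]1C`. The step drawn here, read from left to right, is a 1,3-dipolar cycloaddition of an azomethine ylide to an alkene.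

Go through the right-hand side atom by atom. C1 is now bonded to C2 and C8 to C3, so two new bonds form, C1-C2 and C8-C3. C1-N4 drops to a single bond, C2-C3 drops to a single bond, and the formal charges on N4 and C8 are gone. The product `CC[C@@H:1]1[C@@H:2](C)[C@@H:3](CO)[CH2:8][N:4]1C` is a five-membered ring with one nitrogen in it, and three neighbouring carbons of the ring carry the ethyl, methyl and hydroxymethyl groups, while a methyl group stays on the nitrogen. Its atoms run C1, N4, C8, C3, C2 and back to C1.

For the numbers that come, here the level is B3LYP-D3(BJ)/def2-SVP in the gas phase, energies are told in electronic energy and a barrier is measured from the complex of the two partners, save where something else is named. The bond orders are of Wiberg's kind, in the IAO basis. In the calculation the transition state of this step is the exo one. The path has a single stage.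

Where on the path does the transition state lie? The transition state is reached at 40% of the stretch of the path in which the bonds change. Look at C1 with C2 and at C8 with C3 there: 40% into the stretch of the path in which the bonds change, the electronic energy at B3LYP-D3(BJ)/def2-SVP in the gas phase stands at 6.3 kcal/mol above the complex of the two partners; C1-C2 is 2.40 Å long (bond order 0.25), C8-C3 is 2.58 Å long (0.24).

How high is that barrier? The climb comes out as a 6.3 kcal/mol barrier in electronic energy above the complex of the two partners at B3LYP-D3(BJ)/def2-SVP in the gas phase. Beside it stands a 6.0 kcal/mol barrier in electronic energy above the complex of the two partners at ωB97M-V/def2-TZVP//B3LYP-D3(BJ)/def2-SVP in the gas phase.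

How far have the bond changes come at the transition state? Judged by how far the bond changes have come at the transition state, 24% on average (under 40% early, over 60% late), the transition state is early; the per cent of the stretch says where it lies on the way, which is another measure.

Staying with C1-C2 and C8-C3, go on along the path: 74% into the stretch of the path in which the bonds change, the electronic energy at B3LYP-D3(BJ)/def2-SVP in the gas phase stands at 10.2 kcal/mol below the complex of the two partners; C1-C2 is 1.96 Å long (bond order 0.73), C8-C3 is 2.10 Å long (0.69).

From the point at 74% of that stretch the energy has 43.8 kcal/mol yet to fall to the minimum at the product end of the path. The calculation gives a reaction energy that comes to -54.0 kcal/mol in electronic energy between the minima at the two ends of the path at B3LYP-D3(BJ)/def2-SVP in the gas phase. For steps of this kind the more reliable ωB97M-V/def2-TZVP puts the reaction energy about 9 kcal/mol lower than B3LYP-D3(BJ)/def2-SVP does, which would make it about -63 kcal/mol for this step.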